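Read the reactant `CO[C:4](=[CH2:6])[O:7][CH2:5]/[CH:1]=[CH:3]/C(F)(F)F` as drawn. C4 carries a methoxy group, the methylene end C6 and the oxygen O7. O7 is joined to the methylene carbon C5, which leads over C1 to C3, and C3 bears the trifluoromethyl group.

Which bonds must change to reach `CO[C:4]([CH2:6][C@@H:3](C(F)(F)F)[CH:1]=[CH2:5])=[O:7]`? C6-C3 forms and O7-C5 breaks. C4-O7 rises to a double bond, as does C5-C1, while C6-C4 drops to a single bond, and C1-C3 drops to a single bond too. At the transition state the reacting atoms form a ring of six atoms, in a chair.

How high would one put the barrier from the structures alone? The forecaster reasoned that the second oxygen on C4 would feed electron density toward that carbon at the saddle point and so bring the barrier down. It thought the trifluoromethyl group would make C3 a poorer partner for C6, and that this would give back a part of that help.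

And the reaction energy? The forecaster expected a large gain from turning the double bond at C4 into an ester carbonyl and from trading a carbon-oxygen single bond for a carbon-carbon one. It reasoned that the terminal alkene of the product would cost something against the internal one.

Now a convention is needed: unless something else is named, an energy here is an electronic energy at ωB97M-V/def2-TZVP on geometries from B3LYP-D3(BJ)/def2-SVP in the gas phase, and a barrier is counted from the reactant at its lowest located minimum.

For this saddle point the calculation finds a barrier of 26.0 kcal/mol in electronic energy above the reactant at its lowest located minimum at ωB97M-V/def2-TZVP//B3LYP-D3(BJ)/def2-SVP in the gas phase. The blind forecast of 24.0 kcal/mol for the barrier in electronic energy above the reactant at its lowest located minimum at ωB97M-V/def2-TZVP//B3LYP-D3(BJ)/def2-SVP in the gas phase was 2.0 kcal/mol too low, which counts as a hit.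

On the energy of the step as a whole, the blind forecast of -26.0 kcal/mol for the reaction energy in electronic energy between the separate, relaxed molecules of the two sides at ωB97M-V/def2-TZVP//B3LYP-D3(BJ)/def2-SVP in the gas phase was 11.1 kcal/mol too high.

What does the kind of energy do to the barrier? With the vibrations included, going from electronic energy to electronic energy with zero-point energy at B3LYP-D3(BJ)/def2-SVP in the gas phase lowers the barrier, counted from the reactant at its lowest located minimum, by 1.4 kcal/mol. Going from electronic energy to enthalpy at B3LYP-D3(BJ)/def2-SVP in the gas phase lowers the barrier, counted from the reactant at its lowest located minimum, by 1.6 kcal/mol. With the entropy term the result is a barrier of 25.8 kcal/mol in free energy (harmonic, 1 atm) above the reactant at its lowest located minimum at ωB97M-V/def2-TZVP//B3LYP-D3(BJ)/def2-SVP in the gas phase.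

What is the treatment of low modes after Grimme? Each vibration's entropy is placed between that of a harmonic oscillator and that of a free rotor, closer to the rotor the softer the vibration, while zero-point energy and enthalpy stay harmonic. Treated this way, the step has a barrier of 25.1 kcal/mol in free energy (low modes after Grimme, 1 atm) above the reactant at its lowest located minimum at ωB97M-V/def2-TZVP//B3LYP-D3(BJ)/def2-SVP in the gas phase. At the other standard state it has a barrier of 25.1 kcal/mol in free energy (low modes after Grimme, 1 M) above the reactant at its lowest located minimum at ωB97M-V/def2-TZVP//B3LYP-D3(BJ)/def2-SVP in the gas phase.

From where else can the count start? The path itself ends in a minimum on the reactant side, and from there the saddle point stands at a barrier of 21.4 kcal/mol in electronic energy above the minimum at the reactant end of the path at ωB97M-V/def2-TZVP//B3LYP-D3(BJ)/def2-SVP in the gas phase.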